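`C[Si](C)(C)C[C:4](=O)[O:8]/[CH:2]=[CH:1]\[CH:7]=[N:6]\C>>C[Si](C)(C)C[C:4](=O)[N:6](C)/[CH:7]=[CH:1]\[CH:2]=[O:8]`

`C/[N:6]=[CH:7]/[CH:1]=[CH:2]\[O:8][C:4](=O)c1ccc(Br)cc1>>C[N:6](/[CH:7]=[CH:1]\[CH:2]=[O:8])[C:4](=O)c1ccc(Br)cc1`

The two reactions drawn here belong to one class: read from left to right, each is a 1,5-shift of an acyl group from oxygen to nitrogen.

What stays the same in the (trimethylsilyl)methyl member and the 4-bromophenyl member: a chain of five atoms, N6, C7, C1, C2 and O8. In the reactant, N6-C7 and C1-C2 are drawn as double bonds, C7-C1 and C2-O8 as single bonds. N6 carries a methyl group, which makes that end of the chain an imine. O8 is bonded to the acyl carbon C4, which has its own carbonyl oxygen, so the other end is an enol ester. Each reactant is therefore imine and enol ester in one molecule.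

The drawn change is the same in both: N6-C4 forms and O8-C4 breaks, so the acyl group passes from O8 to N6. Along the chain, N6-C7 drops to a single bond, C7-C1 rises to a double bond, C1-C2 drops to a single bond and C2-O8 rises to a double bond.

The one group that differs sits directly on C4, an atom of both the bond that forms and the bond that breaks. In the (trimethylsilyl)methyl member, C4 holds a methylene carbon bonded to a silicon with three methyl groups. In the 4-bromophenyl member, C4 holds a benzene ring with bromine at the para position.

Each product is an amide at N6, with the methyl group, the acyl group and C7 on that nitrogen, and its chain ends in an aldehyde at C2.

No structure is optimised anew for the other kind of energy: geometries and harmonic frequencies are those of B3LYP-D3(BJ)/def2-SVP; all barriers here come from one level, B3LYP-D3(BJ)/def2-SVP, in the gas phase; the two barriers have the same kind of zero: the reactant at its lowest located minimum; two barriers that lie 1.0 kcal/mol or less apart count as too close to call; zero-point-corrected means that the zero-point energy of the harmonic vibrations is added to the electronic energy.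

The (trimethylsilyl)methyl member comes to a barrier of 13.7 kcal/mol in electronic energy, the 4-bromophenyl member to one of 12.6 kcal/mol; the gap is 1.1 kcal/mol, and the lower barrier is the 4-bromophenyl member's.

The barriers in the zero-point-corrected energy are 13.4 kcal/mol for the (trimethylsilyl)methyl member and 12.3 kcal/mol for the 4-bromophenyl member, a gap of 1.1 kcal/mol with the 4-bromophenyl member as the lower.

Between electronic energy and the zero-point-corrected energy the two barriers move by -0.3 kcal/mol (the (trimethylsilyl)methyl member) and -0.3 kcal/mol (the 4-bromophenyl member): taken as the 4-bromophenyl member's barrier less the (trimethylsilyl)methyl member's, the gap is -1.1 kcal/mol before the change and after, the same to the tenth.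

Among 171 counted pairs that 150 reactions of the class form, barriers move by 0.2 kcal/mol in the median, gaps by 0.1 kcal/mol, each taken without its sign; in eight of ten pairs the gap moves by 0.3 kcal/mol at most; of the 104 pairs whose gap is called in electronic energy, the order in the zero-point-corrected energy is the same in 100, the reverse in none and too close to call in 4; this pair is among those counted.

When a further pair of the class is taken up, the gap in the zero-point-corrected energy is usually found within 0.3 kcal/mol of the gap in electronic energy; the barriers themselves move at least twice as far: 0.2 kcal/mol in the median against 0.1 kcal/mol; these numbers leave aside how near the harmonic treatment comes to the truth.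

Here the gap moves by 0.0 kcal/mol, which is within the allowance of 0.3 kcal/mol; and the order stands: the lower barrier is the 4-bromophenyl member's in electronic energy and in the zero-point-corrected energy.

How often such an estimate holds was counted on some computed cases of the class; for further cases it may hold less often.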